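The question is how high the barrier of the step below comes out at each of four levels of theory, all on one set of optimised structures.

The step as drawn is `N#CC[C:2]#[N+:9][CH-:5][C:4](C(F)(F)F)=[CH2:1]>>N#CC[C:2]1=[N:9][CH:5]=[C:4](C(F)(F)F)[CH2:1]1`. C2, the carbon bonded to N9, carries a cyanomethyl group. N9 bears the positive formal charge, and its neighbour C5, with one hydrogen, bears the negative one. C4, next to C5, carries the trifluoromethyl group, and C1 is the methylene end of the double bond to C4. The new bond is C2-C1. C4-C1 drops to a single bond, C2-N9 drops from a triple to a double bond, and C5-C4 rises to a double bond. The product `N#CCC1=NC=C(C(F)(F)F)C1` is drawn with a five-membered ring.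

The step drawn here, read from left to right, is a 1,5-electrocyclisation of a C-vinyl nitrile ylide.

The saddle point and the minima on both sides were optimised at B3LYP-D3(BJ)/def2-SVP in the gas phase, and each other level is a single point on those structures. How high is the barrier at the geometry's own level, and what do the other three levels give? For the energies, unless something else is named, barriers are counted from the reactant at its lowest located minimum and given in electronic energy, in the gas phase, at B3LYP-D3(BJ)/def2-SVP.

The step has to pass a barrier that comes to 14.9 kcal/mol above the reactant at its lowest located minimum, in electronic energy at B3LYP-D3(BJ)/def2-SVP in the gas phase. The first single point brings a barrier that comes to 14.3 kcal/mol above the reactant at its lowest located minimum, in electronic energy at B3LYP/6-31G(d)//B3LYP-D3(BJ)/def2-SVP in the gas phase. The next one yields a barrier that comes to 13.7 kcal/mol above the reactant at its lowest located minimum, in electronic energy at B3LYP-D3(BJ)/def2-TZVP//B3LYP-D3(BJ)/def2-SVP in the gas phase. The third single point comes out with a barrier that comes to 14.8 kcal/mol above the reactant at its lowest located minimum, in electronic energy at M06-2X/6-311+G(d,p)//B3LYP-D3(BJ)/def2-SVP in the gas phase.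

Now the energy of the product. The geometry's own level assigns the step a -42.3 kcal/mol reaction energy between the reactant and the product, each at its lowest located minimum, in electronic energy at B3LYP-D3(BJ)/def2-SVP in the gas phase. The first single point assigns a -44.1 kcal/mol reaction energy between the reactant and the product, each at its lowest located minimum, in electronic energy at B3LYP/6-31G(d)//B3LYP-D3(BJ)/def2-SVP in the gas phase. The second brings a -41.8 kcal/mol reaction energy between the reactant and the product, each at its lowest located minimum, in electronic energy at B3LYP-D3(BJ)/def2-TZVP//B3LYP-D3(BJ)/def2-SVP in the gas phase. The third closes the series with a -48.3 kcal/mol reaction energy between the reactant and the product, each at its lowest located minimum, in electronic energy at M06-2X/6-311+G(d,p)//B3LYP-D3(BJ)/def2-SVP in the gas phase.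

How far does each level stand from the geometry's own level for the barrier? Beginning with B3LYP/6-31G(d), set against B3LYP-D3(BJ)/def2-SVP, B3LYP/6-31G(d)//B3LYP-D3(BJ)/def2-SVP moves the barrier, counted from the reactant at its lowest located minimum, by 0.6 kcal/mol: the two values count as about the same; both barriers are in electronic energy in the gas phase. Turning to B3LYP-D3(BJ)/def2-TZVP, set against B3LYP-D3(BJ)/def2-SVP, B3LYP-D3(BJ)/def2-TZVP//B3LYP-D3(BJ)/def2-SVP lowers the barrier, counted from the reactant at its lowest located minimum, by 1.2 kcal/mol; both barriers are in electronic energy in the gas phase. Then for M06-2X/6-311+G(d,p), set against B3LYP-D3(BJ)/def2-SVP, M06-2X/6-311+G(d,p)//B3LYP-D3(BJ)/def2-SVP moves the barrier, counted from the reactant at its lowest located minimum, by 0.1 kcal/mol: the two values count as about the same; both barriers are in electronic energy in the gas phase.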